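How far is the barrier of this step corrected, and what margin should I keep on a further step of its class?

The ring of atoms in which the bonds change has six members at the saddle point of the step `O=C([CH:9]=[O:8])[CH:6]([C:4](=O)O)[NH2:2]>>[H]/[N:2]=[CH:6]/C(=O)[CH:9]([OH:8])[C:4](=O)O`. The bonds that change in this step: a carbon-carbon bond forms, a hydrogen-oxygen bond forms, a carbon-carbon bond breaks, a hydrogen-nitrogen bond breaks, a carbon-nitrogen single bond becomes a double bond and a carbon-oxygen double bond becomes a single bond; the members of its class, steps that start from one molecule, drawn from a public data set and recomputed here, share this pattern. The sorting looks at the changing bonds and at which of them share an atom, at nothing beyond in the molecule; the members hold up to 10 non-hydrogen atoms.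

Read the reactant along its chain of four carbons. C4 is the carboxyl carbon, bearing its carbonyl oxygen and its hydroxyl group. C4 is bonded to C6, which also bears one hydrogen and the amino group, N2 with H2 and another hydrogen. The other carbon on C6 is a ketone carbon, and that carbon is bonded to the aldehyde carbon C9, which bears one hydrogen and the doubly bonded O8. On the carbon side, C6-C4 breaks and C4-C9 forms. On the hydrogen side, N2-H2 breaks and O8-H2 forms. C6-N2 rises to a double bond and C9-O8 drops to a single bond. In the product, N2 and C6 make an imine, each bearing one hydrogen, and C9 bears a hydroxyl group, the carboxyl group through C4, and its one hydrogen.

The two barriers told here count from the minimum at the reactant end of the path; in this class one molecule passes through the saddle point; all at B3LYP-D3(BJ)/def2-SVP in the gas phase, the geometries and harmonic frequencies too. No vibration is ever at rest; what all of them keep at absolute zero is the zero-point energy, and its change enters the barrier. This step's barrier: 48.5 kcal/mol in electronic energy, 46.0 kcal/mol with zero-point energy; the correction is -2.5 kcal/mol. 53 of this class's steps give a median correction of -3.3 kcal/mol; their middle four fifths span -4.6 kcal/mol to -1.9 kcal/mol; the step told here lies inside that range. An estimate for a further step of the class: its electronic barrier with 3.3 kcal/mol taken off, give or take 1.4 kcal/mol; at least four counted steps in five bear that out. The rule's answer for this step is 45.2 kcal/mol, the calculated barrier 46.0 kcal/mol; they part by 0.8 kcal/mol: inside the margin. This step's electronic barrier is better taken from ωB97M-V/def2-TZVP, which on the same geometries gives 55.5 kcal/mol.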